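In the reaction `COC(=O)O[C:1]1=[C:5](C(=O)OC)[C@H:7]2CC[C@@H:2]1[C:9]2=[O:3]>>COC(=O)O[C:1]1=[CH:2]CC[CH:7]=[C:5]1C(=O)OC.[C-:9]#[O+:3]`, the bonds that have to break are C7-C9 and C2-C9, and no new bond forms. Both end at C9, the carbonyl carbon of the reactant `COC(=O)O[C:1]1=[C:5](C(=O)OC)[C@H:7]2CC[C@@H:2]1[C:9]2=[O:3]`, and their other ends are the bridgehead carbons C7 and C2. Read ring by ring, the reactant is a six-membered ring through C1, C5, C7, two methylene carbons and C2, spanned from C7 to C2 by the single atom C9, so two five-membered rings share that one-atom bridge. The ring double bond is C5-C1; C1 carries a methyl carbonate group through its oxygen, and C5 carries a methyl ester group. Take C9 away with its oxygen O3, and C7 and C2 each stand one bond short. The drawn product settles that debt inside the ring: C7-C5 rises to a double bond, C1-C2 rises to a double bond, and C5-C1 drops to a single bond. The result is `COC(=O)O[C:1]1=[CH:2]CC[CH:7]=[C:5]1C(=O)OC`, a cyclohexadiene whose six-membered ring is the one already present in the reactant, with its two double bonds joined through C5-C1. The carbonate and ester groups stay on C1 and C5, and the two methylene carbons stay between C2 and C7. The bridge itself departs as `[C-:9]#[O+:3]`, carbon monoxide, and C9-O3, a double bond in the ketone, is drawn there as a triple bond. How high is the barrier to losing this bridge?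

Each number in a solvent rests on single points at the gas-phase geometries, in electronic energy at B3LYP-D3(BJ)/def2-SVP, and is set against the gas phase; the barrier is counted from the minimum at the reactant end of the path; up to 0.5 kcal/mol counts as about the same. The calculation finds a barrier of 32.8 kcal/mol in the gas phase. O3 is bonded to C9 alone on both sides of the reaction. In acetonitrile the conductor-like model raises the barrier by 0.8 kcal/mol and SMD raises it by 2.0 kcal/mol. C7 and C2 each bear one hydrogen in the bicyclic ketone and in the cyclohexadiene. In toluene the conductor-like model raises the barrier by 0.5 kcal/mol and SMD raises it by 1.7 kcal/mol: the first counts as about the same as in the gas phase. Between the two solvents in the conductor-like model the barrier differs by 0.3 kcal/mol, which counts as about the same. Charges are IAO charges. The labelled atoms are the ring carbons C1, C2, C5 and C7 and the carbonyl pair C9 and O3, and at them C7-C9 and C2-C9 break, C7-C5 and C1-C2 each rise to a double bond, C5-C1 drops to a single bond, and C9-O3 is drawn as a triple bond in the carbon monoxide. At the transition state the labelled atoms bear 0.49 e less charge, signs aside, than at the reactant end of the path. Of every 100 steps computed alike whose labelled atoms bear over 0.10 e less charge, signs aside, at the transition state, acetonitrile in the conductor-like model lowers the barrier in 31, leaves it about the same in 36 and raises it in 33: this step is one of the 33 with the higher barrier; in SMD acetonitrile raises this step's barrier.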